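The bonds to be made and broken stand in the labels of `C[C:2]#[N+:8][CH2-:7].CN(C)/[CH:3]=[CH:1]/C=O>>CN(C)[C@@H:3]1[CH2:7][N:8]=[C:2](C)[C@H:1]1C=O`: C2-C1 and C7-C3 form, C2-N8 drops to a double bond, and C1-C3 drops to a single bond. Every heavy atom of both reactants stands in the product, and no fragment leaves. In `C[C:2]#[N+:8][CH2-:7]` a methyl group stands on C2, a triple bond joins C2 to N8, and a single bond joins N8 to C7, a methylene end. As drawn, N8 carries a formal positive charge and C7 a formal negative charge, so the molecule is neutral overall. The other reactant, `CN(C)/[CH:3]=[CH:1]/C=O`, is an open chain: C3 bears the dimethylamino group, C1 bears the formyl group, and a double bond joins C3 to C1. Each of these two carbons also carries one hydrogen. The labels set the orientation of the addition: the methylene end C7 bonds to C3, the carbon with the dimethylamino group, and C2 bonds to C1, the carbon with the formyl group. Both new bonds arise in the same step, which links the ends of the three-atom chain across the two carbons of the double bond. The product, `CN(C)[C@@H:3]1[CH2:7][N:8]=[C:2](C)[C@H:1]1C=O`, holds a five-membered ring of C3, C7, N8, C2 and C1. The ring keeps one carbon-nitrogen double bond, at the carbon that bears the methyl group. The dimethylamino group stays on C3 and the formyl group on C1, and these two ring carbons are drawn as stereocentres. The formal charges of the chain are gone in the product as drawn. The transition state between these structures has the formyl group s-trans to the reacting C1-C3 double bond. How high is the barrier to that saddle point?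

Energies are electronic, at B3LYP-D3(BJ)/def2-SVP; the barrier is counted from the complex of the two partners; each number in a solvent rests on single points at the gas-phase geometries and is set against the gas phase; 0.5 kcal/mol or less counts as about the same. The calculation gives a barrier of 15.9 kcal/mol in the gas phase. The conductor-like model raises the barrier by 1.5 kcal/mol in acetonitrile and raises it by 0.7 kcal/mol in toluene. SMD raises the barrier by 1.9 kcal/mol in acetonitrile and raises it by 0.9 kcal/mol in toluene. For each solvent the two continuum models, the conductor-like one and SMD, give barriers within 0.5 kcal/mol of each other. By charge is meant the IAO charge. The labelled atoms are C2, N8 and C7, the chain carbon, nitrogen and methylene carbon of the triple-bonded reactant, and C1 and C3, the doubly bonded carbons of the formyl-bearing reactant; at them C2-C1 and C7-C3 form, C2-N8 drops to a double bond and C1-C3 drops to a single bond. The labelled atoms bear about as much charge, whatever its sign, at the transition state as at the reactant end of the path. Of every 100 steps computed alike whose labelled atoms bear about as much charge, signs aside, at the transition state, acetonitrile in the conductor-like model lowers the barrier in 54, leaves it about the same in 33 and raises it in 13: this step is one of the 13 with the higher barrier; in SMD acetonitrile raises this step's barrier.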